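`C[C:4](Cl)=[C:2]=O.CC[C:1](C)=[C:8]=O`

A chlorine atom and a methyl group sit on C4, and an ethyl group and a methyl group sit on C1, in the reaction `C[C:4](Cl)=[C:2]=O.CC[C:1](C)=[C:8]=O>>CC[C@:1]1(C)[C:2](=O)[C@@:4](C)(Cl)[C:8]1=O`. The step drawn here, read from left to right, is a [2+2] cycloaddition of two ketenes to a cyclobutane-1,3-dione.

Which atoms does each molecule bring? In `C[C:4](Cl)=[C:2]=O`, C4 is doubly bonded to C2, and C2 is doubly bonded to its oxygen. In `CC[C:1](C)=[C:8]=O`, C1 is doubly bonded to C8, and C8 is doubly bonded to its oxygen. C2 and C8 each carry that oxygen and no further group. C4 and C1 are thus the substituted ends of the two molecules, and C2 and C8 are their carbonyl ends.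

Which bonds change? Two bonds form, and each joins the substituted end of one molecule to the carbonyl end of the other. C4-C8 is a new bond, from the carbon bearing chlorine to the carbonyl carbon of the second molecule. C2-C1 is the other new bond, from the carbonyl carbon of the first molecule to the carbon bearing the ethyl group. C4-C2 drops to a single bond, and C1-C8 drops to a single bond. Each carbon-oxygen double bond is drawn unchanged on both sides.

What is new in the product? It holds a four-membered ring of C1, C2, C4 and C8, with the carbonyl carbons C2 and C8 alternating with C1 and C4. C4 now bears chlorine, a methyl group and two ring bonds, and C1 bears an ethyl group, a methyl group and two ring bonds. Both of these carbons are drawn with a defined configuration.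

The geometries come from B3LYP-D3(BJ)/def2-SVP; the barriers, electronic energies in the gas phase, count from the separated molecules. The barrier of this step: 21.4 kcal/mol at M06-2X/def2-TZVP; 21.2 kcal/mol at ωB97M-V/def2-TZVP; the move, -0.2 kcal/mol. Over 99 steps of the class, computed alike, that change has a median of -0.4 kcal/mol; its middle eight tenths run from -1.3 kcal/mol to +0.2 kcal/mol: this step lies inside that span. The class's median move, -0.4 kcal/mol, is small: what counts on a next step of this class computed alike is the allowance: the barrier at M06-2X/def2-TZVP with the median added came within 0.9 kcal/mol of the barrier at ωB97M-V/def2-TZVP in eight of ten or more of these steps. For this step too the sum came within the allowance: 21.0 kcal/mol, 0.2 kcal/mol from its barrier at ωB97M-V/def2-TZVP; taken as it is, the barrier at M06-2X/def2-TZVP misses that at ωB97M-V/def2-TZVP by 0.2 kcal/mol; this step is one of the 99 steps counted.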